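`F[C:6](/[CH:9]=[CH:4]/CCC[CH:5]=[CH2:2])=[CH2:1]`

The fluorine sits on C6, which also bears the methylene end C1 and is joined to C9. C9 is double-bonded to C4. C4 carries a chain of three methylene carbons that runs to C5, and C5 is double-bonded to the methylene end C2. Drawn with these labels, the step is `F[C:6](/[CH:9]=[CH:4]/CCC[CH:5]=[CH2:2])=[CH2:1]>>F[C:6]1=[CH:9][C@H:4]2CCC[C@H:5]2[CH2:2][CH2:1]1`.

As drawn, from left to right, this step is an intramolecular Diels-Alder reaction.

Which bonds change? C4-C5 forms and C1-C2 forms. C4-C9 drops to a single bond, C6-C1 drops to a single bond, C5-C2 drops to a single bond, and C9-C6 rises to a double bond. The product holds a five-membered ring fused to a six-membered ring, and the fluorine stays on the one remaining double bond. The saddle point has a cis ring fusion.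

How high should the climb be? The forecaster reasoned that the four-carbon unit from C1 to C4 would first have to turn into a folded arrangement. It reasoned that the chain would also have to coil over that unit. The forecaster argued that both motions would cost energy above the lowest reactant minimum. The forecaster judged that a lone fluorine and a plain terminal alkene would leave the closure close to that of plain partners. The forecaster expected the three-carbon chain to relieve the cost somewhat.

How far down should the step lead? The forecaster reasoned that turning two pi bonds into two sigma bonds should release a great deal of energy. It expected the new five-membered ring and the relaxed starting conformer to give part of that back.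

From where is the climb counted? Unless something else is named, an energy here is an electronic energy at ωB97M-V/def2-TZVP on geometries from B3LYP-D3(BJ)/def2-SVP in the gas phase and a barrier is counted from the reactant at its lowest located minimum. On that count the step has a 29.7 kcal/mol barrier at ωB97M-V/def2-TZVP//B3LYP-D3(BJ)/def2-SVP in the gas phase, in electronic energy, above the reactant at its lowest located minimum. The blind forecast of 26.0 kcal/mol for the barrier in electronic energy above the reactant at its lowest located minimum at ωB97M-V/def2-TZVP//B3LYP-D3(BJ)/def2-SVP in the gas phase came out 3.7 kcal/mol too low. Counting from the other starting point, the calculation gives a 25.8 kcal/mol barrier at ωB97M-V/def2-TZVP//B3LYP-D3(BJ)/def2-SVP in the gas phase, in electronic energy, above the minimum at the reactant end of the path.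

What do other levels make of the same saddle point? Keeping the structures of the saddle point and of the minima on both sides as B3LYP-D3(BJ)/def2-SVP gave them, the barrier in electronic energy above the reactant at its lowest located minimum in the gas phase is 24.7 kcal/mol at B3LYP-D3(BJ)/def2-SVP, 22.4 kcal/mol at PBE0-D3(BJ)/def2-SVP, 30.6 kcal/mol at ωB97X-D/def2-TZVP and 29.7 kcal/mol at ωB97M-V/def2-TZVP. Taking the shifts in turn, with B3LYP-D3(BJ)/def2-SVP as the reference, PBE0-D3(BJ)/def2-SVP//B3LYP-D3(BJ)/def2-SVP gives a barrier, counted from the reactant at its lowest located minimum, that is 2.3 kcal/mol lower, in electronic energy in the gas phase. In the other direction, with B3LYP-D3(BJ)/def2-SVP as the reference, ωB97X-D/def2-TZVP//B3LYP-D3(BJ)/def2-SVP gives a barrier, counted from the reactant at its lowest located minimum, that is 5.9 kcal/mol higher, in electronic energy in the gas phase.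

Where does the step lead? The path closes with a -41.2 kcal/mol reaction energy at ωB97M-V/def2-TZVP//B3LYP-D3(BJ)/def2-SVP in the gas phase, in electronic energy, between the minima at the two ends of the path. It also carries a -38.5 kcal/mol reaction energy at B3LYP-D3(BJ)/def2-SVP in the gas phase, in electronic energy, between the minima at the two ends of the path. The step has a -37.3 kcal/mol reaction energy at ωB97M-V/def2-TZVP//B3LYP-D3(BJ)/def2-SVP in the gas phase, in electronic energy, between the reactant and the product, each at its lowest located minimum. The blind forecast of -34.0 kcal/mol for the reaction energy in electronic energy between the reactant and the product, each at its lowest located minimum at ωB97M-V/def2-TZVP//B3LYP-D3(BJ)/def2-SVP in the gas phase came out 3.3 kcal/mol too high.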